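What barrier, what bond lengths and what kind of transition state belong to the step `CC(C)C[C:8](=O)[O:1]/[C:6](C)=[CH:5]\[C:3](C(F)(F)F)=[O:7]>>CC(C)C[C:8](=O)[O:7]/[C:3](C(F)(F)F)=[CH:5]\[C:6](C)=[O:1]`?

On seeing the structures, the forecaster pictured the acyl group walking from one oxygen to the other across the carbon chain that links them. On the left, O1 joins C8 to C6, and C6 carries a methyl group and is double-bonded to C5. C5 is bonded to C3, and C3 carries the trifluoromethyl group and the carbonyl oxygen O7. C8 is the carbonyl carbon of the ester group and bears a branched alkyl chain. On the right, C8 sits on O7, and O1 is the carbonyl oxygen on C6. O7-C8 forms and O1-C8 breaks. C3-C5 rises to a double bond and C5-C6 drops to a single bond, while C6-O1 rises to a double bond and O7-C3 drops to a single bond. The step drawn here, read from left to right, is a 1,5-shift of an acyl group between the two oxygens of an enol ester of a 1,3-dicarbonyl compound.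

The forecaster reasoned that the carbon chain between the oxygens would simply swap its single and double bonds. It pictured C8 as a tetrahedral centre bound partially to both oxygens at the transition state. The forecaster thought that the trifluoromethyl group on C3 would pull electron density away from O7 and make O7 a weaker nucleophile toward C8. It assumed that the methyl group on C6 would act as a mild donor and leave O1 a moderately poor leaving oxygen. It concluded that these effects would roughly balance and that the transition state should sit centrally. The forecaster expected the forming bond to be the longer of the two, with the oxygen near the trifluoromethyl group as the weaker partner. It expected no charge separation to build up during the step. The forecaster reasoned that pyramidalization at C8 and a partial loss of ester conjugation would still have to be paid for in the barrier. It guessed a figure for that barrier and for both distances at the transition state.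

Now to the calculation, starting with the energy. In what follows, barriers are counted from the reactant at its lowest located minimum; unless something else is named they are given in electronic energy, in the gas phase, at ωB97M-V/def2-TZVP//B3LYP-D3(BJ)/def2-SVP. For the step as a whole the calculation gives a reaction energy of -0.1 kcal/mol in electronic energy between the separate, relaxed molecules of the two sides at ωB97M-V/def2-TZVP//B3LYP-D3(BJ)/def2-SVP in the gas phase. For the climb, with the saddle point and the minima on both sides kept as optimised at B3LYP-D3(BJ)/def2-SVP, the barrier in electronic energy above the reactant at its lowest located minimum in the gas phase comes to 13.2 kcal/mol at B3LYP-D3(BJ)/def2-SVP, 12.9 kcal/mol at B3LYP-D3(BJ)/6-31G(d), 13.5 kcal/mol at B3LYP-D3(BJ)/def2-TZVP, 18.0 kcal/mol at M06-2X/6-311+G(d,p) and 16.0 kcal/mol at ωB97M-V/def2-TZVP. The blind forecast of 31.0 kcal/mol for the barrier in electronic energy above the reactant at its lowest located minimum at ωB97M-V/def2-TZVP//B3LYP-D3(BJ)/def2-SVP in the gas phase lies 15.0 kcal/mol over the calculated value.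

The path has a single stage. The geometry of its saddle point comes next. For the bond that forms, the calculation has an O7-C8 distance of 1.40 Å at the product end of the path and, at the saddle point, an O7-C8 distance of 1.81 Å at the transition state. The forecast of 1.98 Å for O7-C8 is 0.17 Å longer than the calculated value. The bond that breaks starts from an O1-C8 distance of 1.39 Å at the reactant end of the path and stands at the saddle point at an O1-C8 distance of 1.80 Å at the transition state. The forecast of 1.88 Å for O1-C8 is 0.08 Å longer than the calculated value and counts as a hit. O7-C8 at the transition state, 1.81 Å, and O1-C8, 1.80 Å, are about the same.

The electronic structure of the same point is the last question. Here bond orders are Wiberg bond orders in the IAO basis and charges are IAO charges, at B3LYP-D3(BJ)/def2-SVP. The two bonds at C8 carry a bond order of 0.41 for O7-C8 at the transition state and a bond order of 0.42 for O1-C8. In the chain, the carbon-carbon bonds have a bond order of 1.40 for C3-C5 and a bond order of 1.30 for C5-C6. The carbon-oxygen bonds of the chain have a bond order of 1.45 for C6-O1 and a bond order of 1.42 for O7-C3. O7-C8 has made 43% of its change in bond order, and O1-C8 has made 56% of its change in bond order. The two forming and breaking bonds have made 50% of their change in bond order on average. The optimised structure also has a synchronicity of 0.87 at the transition state. The blind forecast that the transition state would be central holds: the saddle point is central.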